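Note to self, reading the drawing of `CC/[C:8]([CH:3]=[CH2:9])=[CH:7]/[C:5](C)=[C:4]=O>>CC[C:8]1=[CH:3][CH2:9][C:4](=O)[C:5](C)=[CH:7]1`: C4 is the ketene carbon, double-bonded to oxygen and to C5, C5 bears a methyl group, and C9 is the methylene end of the vinyl group on C8. The step drawn here, read from left to right, is a six-electron ring closure of a dienylketene to a cyclohexa-2,4-dienone. C8 also carries an ethyl group, and C7 between C8 and C5 carries one hydrogen. The open chain runs C9, C3, C8, C7, C5, C4: six carbons with three double bonds along it, namely C3-C9, C7-C8 and C4-C5. One new bond forms, C4-C9, and it joins the two ends of that chain. C3-C9 drops to a single bond, and so do C7-C8 and C4-C5. C8-C3 rises to a double bond, and so does C5-C7. What is new in the product is a six-membered carbon ring, in which C4 is now a ketone carbon bonded to C9, and C9 is a methylene bonded to C3 and C4. Both barriers are electronic energies in the gas phase, counted from the reactant at its lowest located minimum, on geometries from B3LYP-D3(BJ)/def2-SVP. +1.2 kcal/mol: by so much this step's barrier moves from B3LYP-D3(BJ)/def2-SVP, 9.3 kcal/mol, to B3LYP-D3(BJ)/def2-TZVP, 10.5 kcal/mol. Its class, 115 steps computed alike, has a median of +1.3 kcal/mol for that change, with eight of ten from +0.9 kcal/mol to +1.8 kcal/mol: this step lies inside that span. For a next step of this class computed alike, add the class's median to its barrier at B3LYP-D3(BJ)/def2-SVP and allow 0.5 kcal/mol either way for the barrier at B3LYP-D3(BJ)/def2-TZVP: in the class itself that held for eight of ten or more of the steps. With nothing added this step's barriers at B3LYP-D3(BJ)/def2-SVP and at B3LYP-D3(BJ)/def2-TZVP lie 1.2 kcal/mol apart; adding the median gives 10.6 kcal/mol and leaves 0.1 kcal/mol: within the allowance. This step is itself among the 115 steps counted.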